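In `C[C:2]#[CH:4].C1COC([S:5][OH:8])O1>>C/[CH:2]=[CH:4]/[S@:5](C1OCCO1)=[O:8]`, the triple bond of propyne runs between C2, the internal carbon, which bears a methyl group, and C4, the terminal carbon, which bears one hydrogen. The partner is a sulfenic acid: S5 carries O8, O8 carries H8, and the other bond of S5 goes to a ring carbon. That ring carbon stands between two oxygens and bears one hydrogen. The ring holds five atoms, two oxygens and three carbons, and its other two carbons are methylene groups. Both reactants are neutral and carry no formal charge. The O8-H8 bond breaks and H8 passes to C2, where the C2-H8 bond forms, and in the same step the C4-S5 bond forms. The C2-C4 triple bond becomes a double bond, with the former H8 now on C2 and S5 on C4, and S5 stands trans to the methyl group across it; the S5-O8 single bond becomes a double bond, and S5 is now a stereogenic centre, with O8 as the oxygen of a sulfoxide. Of this reaction's class 43 reactions are computed by us and summarised on a card (the numbers of one class's reactions, counted together); each is, as drawn, a syn addition of a sulfenic acid to an alkyne over five centres, giving the vinyl sulfoxide; they all pair a terminal alkyne with methanesulfenic acid or another sulfenic acid; where a reaction has more than one path, the card counts the one that forms the new stereogenic double bond in the (E) form. From one of the card's reactions to the next the group on the triple bond and the group on the sulfur of a sulfenic acid change; nothing else that is drawn differs among them. At ωB97M-V/def2-TZVP//B3LYP-D3(BJ)/def2-SVP in the gas phase, all energies are electronic; a barrier counts from the separated molecules. The barriers on the card centre on a median of 14.5 kcal/mol and, for eight of ten, stay between 9.9 kcal/mol and 17.8 kcal/mol. Tried on its own members, each left out in turn, the median of the others misses the calculated barrier by 2.6 kcal/mol on the mean; 42% of these estimates lie within two kcal/mol. The card's estimate for this reaction, made without it, comes to 14.5 kcal/mol. The calculation on this reaction itself puts the barrier at 18.4 kcal/mol. Against the card's middle eight tenths this barrier lies over the span's upper end. Estimate and calculation lie 3.9 kcal/mol apart, the estimate too low; on the mean the card errs by 2.6 kcal/mol, so this miss is the larger. At the saddle point, C2-H8 measures 1.41 Å to 1.57 Å in eight of ten of the card's reactions, 1.49 Å by the card's estimate and 1.46 Å in the calculation; C4-S5 measures 2.28 Å to 2.38 Å in eight of ten of the card's reactions, 2.33 Å by the card's estimate and 2.33 Å in the calculation; O8-H8 measures 1.09 Å to 1.19 Å in eight of ten of the card's reactions, 1.14 Å by the card's estimate and 1.16 Å in the calculation.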